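`CO[C:2](C)=[C:5]=O.COC(=O)[CH:8]=[O:3]`

Two bonds have to be made here, C2-C8 and C5-O3. Two others stay in place but give up a bond each: C2-C5 drops to a single bond, and C8-O3 drops to a single bond. The molecules going in are the ketene `CO[C:2](C)=[C:5]=O` and the aldehyde `COC(=O)[CH:8]=[O:3]`. In the ketene, C2 carries a methoxy group and a methyl group and is double-bonded to C5, and C5 also carries a doubly bonded oxygen of its own. In the aldehyde, C8 carries one hydrogen and a methyl ester group, and O3 is the carbonyl oxygen on it. Each new bond runs from one molecule to the other: C2 of the ketene goes to C8 of the aldehyde, and C5 of the ketene goes to O3 of the aldehyde. The atoms C2, C5, O3 and C8 thus close up into one ring. The product is `COC(=O)[C@@H:8]1[O:3][C:5](=O)[C@@:2]1(C)OC`, and as drawn it holds a four-membered ring with one oxygen in it, a lactone. The doubly bonded oxygen on C5 stays, as the lactone carbonyl. The methoxy and methyl groups remain on C2, the hydrogen and the ester group remain on C8, and both of these carbons are stereocentres in the product as drawn.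

For someone planning to make this ring, three things are open. Does the path stop at an intermediate on its way to the ring? Where on the path does the transition state lie, and how high is it? Do the two new bonds come in together or one after the other?

For the energies, unless something else is named, an energy here is an electronic energy at B3LYP-D3(BJ)/def2-SVP in the gas phase, and a barrier is counted from the complex of the two partners. For the bonds, the bond orders are of Wiberg's kind, in the IAO basis and the charges are IAO charges.

On the matter of an intermediate, the path runs in one stage. The thing to find next is the top of the climb. In the transition state, the calculation labels the ester carbonyl group s-trans to the reacting C8-O3 double bond. On the computed path, the transition state comes at 22% of the stretch of the path in which the bonds change. The atoms to watch at that spot are the two pairs C2 with C8 and C5 with O3. At 22% of the stretch of the path in which the bonds change the electronic energy at B3LYP-D3(BJ)/def2-SVP in the gas phase is 18.8 kcal/mol above the complex of the two partners, with C2-C8 at 2.34 Å (bond order 0.23), C5-O3 at 2.06 Å (0.25).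

The height of that climb comes out as a barrier of 18.8 kcal/mol in electronic energy above the complex of the two partners at B3LYP-D3(BJ)/def2-SVP in the gas phase. Next to it stands a barrier of 21.0 kcal/mol in electronic energy above the complex of the two partners at ωB97M-V/def2-TZVP//B3LYP-D3(BJ)/def2-SVP in the gas phase. Judged by how far the bond changes have come, the transition state is early.

Now for the two new bonds. C5-O3 and C2-C8 are about equally far along at the transition state. C5-O3 is half changed at 35% of the stretch of the path in which the bonds change, and C2-C8 is half changed at 43% of that stretch.

What remains to look at is the ring itself, with C2-C8 and C5-O3 as its new bonds. Toward the product end, at 98% of the stretch of the path in which the bonds change the electronic energy at B3LYP-D3(BJ)/def2-SVP in the gas phase is 23.5 kcal/mol below the complex of the two partners, with C2-C8 at 1.60 Å (bond order 0.87), C5-O3 at 1.39 Å (0.98).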